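`Fc1c(F)c(F)c([C:8]2=[CH:3][CH2:1]C[CH2:4]2)c(F)c1F`

What happens to the atoms in this step, and how high is its barrier?

Start with the neighbours of the reacting atoms. C4 is a methylene carbon bonded directly to C8, and C8 carries a pentafluorophenyl group, so the aryl ring stands one bond away from C4. Five fluorine atoms fill every other position of that aryl ring, and none of its bonds change. C1 is also a methylene carbon; its neighbour C3 bears one hydrogen and is double-bonded to C8. A third methylene group, which has no label, links C1 and C4 on one side of the ring, and C3 and C8 link them on the other.

The reaction as drawn is `Fc1c(F)c(F)c([C:8]2=[CH:3][CH2:1]C[CH2:4]2)c(F)c1F>>Fc1c(F)c(F)c([C:8]2=[CH:4]C[CH:1]=[CH:3]2)c(F)c1F.[H][H]`.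

The step drawn here, read from left to right, is a loss of dihydrogen from a five-membered ring (a 1,4-elimination across the ring).

The reactant is a cyclopentene with the aryl group on one alkene carbon, C8. The two departing hydrogens come from different carbons: H1 from C1 and H4 from C4. The C1-H1 bond and the C4-H4 bond break, and the new H1-H4 bond forms, which leaves as dihydrogen. Three carbon-carbon bonds change order as well: C1-C3 rises to a double bond, C8-C4 rises to a double bond, and C3-C8 drops to a single bond. C3 keeps its hydrogen and C8 its aryl group. The new ring is a cyclopentadiene, in which C1 and C4 bear one hydrogen each and the unlabelled methylene group still links them.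

Barriers from the reactant at its lowest located minimum, in electronic energy, in the gas phase, on geometries optimised at B3LYP-D3(BJ)/def2-SVP. This step's barrier reads 63.2 kcal/mol at B3LYP/def2-SVP and 61.1 kcal/mol at B3LYP-D3(BJ)/def2-SVP, a move by -2.1 kcal/mol. Among the 149 steps of its class computed alike the median move is -1.5 kcal/mol; between -2.1 kcal/mol and -0.9 kcal/mol lie eight of ten: this step lies at the lower edge of that span. For a next step of this class computed alike: add the class's median to the barrier at B3LYP/def2-SVP and allow for 0.6 kcal/mol: so near the sum came to the barrier at B3LYP-D3(BJ)/def2-SVP in eight of ten or more of these steps. For this step too the sum came within the allowance: 61.7 kcal/mol, 0.6 kcal/mol from its barrier at B3LYP-D3(BJ)/def2-SVP.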